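Bonds to make and break in `FC(F)[C:7]#[N+:1][S-:6].COC(=O)[C:2]#[C:4]C(F)(F)F>>COC(=O)[c:2]1[c:7](C(F)F)[n:1][s:6][c:4]1C(F)(F)F`: C7-C2 and S6-C4 are made, while C7-N1 and C2-C4 stay as connections and give up their triple bonds. As drawn, from left to right, this step is a 1,3-dipolar cycloaddition of a nitrile sulfide to an alkyne.

Take the partner `FC(F)[C:7]#[N+:1][S-:6]` on its own. It is a three-atom chain of C7, N1 and S6. C7 is triply bonded to N1, N1 carries the formal positive charge and S6 the formal negative one. C7 bears a difluoromethyl group, and S6 stands at the open end of the chain with nothing further on it.

The other partner, `COC(=O)[C:2]#[C:4]C(F)(F)F`, is an alkyne with two different ends. C2 bears a methyl ester group, joined through its carbonyl carbon, and C4 bears a trifluoromethyl group. Neither alkyne carbon has a hydrogen. The ester group and both fluorinated groups stay intact through the step.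

The pairing of the ends is specific: C7 goes to the ester-bearing C2, and S6 goes to the trifluoromethyl-bearing C4. The opposite pairing of ends gives a different regioisomer, which is outside this step.

The product, `COC(=O)[c:2]1[c:7](C(F)F)[n:1][s:6][c:4]1C(F)(F)F`, has a new five-membered ring of C2, C7, N1, S6 and C4, and it keeps the nitrogen-sulfur bond of the chain. C7, C2 and C4 are now three neighbouring ring carbons, each with its substituent. N1 and S6 are both neutral as drawn.

Both barriers are electronic energies in the gas phase, counted from the complex of the two partners, on geometries from B3LYP-D3(BJ)/def2-SVP. The two molecules first bind to a complex that lies 10.0 kcal/mol below them at B3LYP-D3(BJ)/def2-SVP; the saddle point lies above that complex and 2.5 kcal/mol below the separated molecules: hence the barriers here count from the complex. One caution: in a basis of this size each partner borrows the other's basis functions once the two are close, which lowers the complex and the transition state by a few kcal/mol against the separated molecules (basis-set superposition). This step's barrier is 7.5 kcal/mol at B3LYP-D3(BJ)/def2-SVP and 7.9 kcal/mol at ωB97M-V/def2-TZVP: it moves by +0.4 kcal/mol. For that change the class's median is +2.1 kcal/mol over 363 steps computed alike; eight of ten lie between +0.8 kcal/mol and +3.1 kcal/mol; this step lies under the lower end of that span. What to allow for on a next step of this class computed alike: 1.3 kcal/mol around the barrier at B3LYP-D3(BJ)/def2-SVP with the class's median added, as in eight of ten or more of these steps. This step's own sum, 9.6 kcal/mol, misses its barrier at ωB97M-V/def2-TZVP by 1.7 kcal/mol: more than the allowance; with nothing added the two barriers lie 0.4 kcal/mol apart; this step is itself among the 363 steps counted.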